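`Cl/[CH:8]=[CH:1]\[CH:4]=[CH2:2].COC(=O)[C:9](Cl)=[CH2:6]`

Notes to self, starting with the ring: at the saddle point the reacting atoms C2, C4, C1, C8, C9 and C6 form a ring of six atoms, endo, with the diene s-cis. The diene is `Cl/[CH:8]=[CH:1]\[CH:4]=[CH2:2]`, chlorine on C8. The alkene is `COC(=O)[C:9](Cl)=[CH2:6]`, where C9 carries both a chlorine and the methyl ester group and C6 is a plain methylene end. The product is `COC(=O)[C@:9]1(Cl)[C@@H:8](Cl)[CH:1]=[CH:4][CH2:2][CH2:6]1`.

Reading the bonds off the drawings: C2-C6 forms and C8-C9 forms. C4-C1 rises to a double bond. C2-C4 drops to a single bond, C1-C8 drops to a single bond, and C6-C9 drops to a single bond. C8 and C9 end up as neighbouring stereocentres, each bearing a chlorine.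

The saddle point and the minima on both sides were optimised at B3LYP-D3(BJ)/def2-SVP; every other level is a single point on those structures. Questions to keep open while reading on. How high is the barrier at the level of the geometries? What does each of the other levels give for the same stationary points? Which way, and by how much, does each one shift the barrier?

Convention before any energy: barriers are counted from the separated molecules; unless something else is named they are given in electronic energy, in the gas phase, at B3LYP-D3(BJ)/def2-SVP. At the geometry's own level the calculation gives a barrier in electronic energy above the separated molecules at B3LYP-D3(BJ)/def2-SVP in the gas phase that comes to 14.8 kcal/mol.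

Now the single points, one level after another. Next in line stands a barrier in electronic energy above the separated molecules at B3LYP-D3(BJ)/def2-TZVP//B3LYP-D3(BJ)/def2-SVP in the gas phase that comes to 19.9 kcal/mol. Changing the level again, I get a barrier in electronic energy above the separated molecules at M06-2X/6-31G(d)//B3LYP-D3(BJ)/def2-SVP in the gas phase that comes to 20.6 kcal/mol. Then comes a barrier in electronic energy above the separated molecules at ωB97X-D/def2-SVP//B3LYP-D3(BJ)/def2-SVP in the gas phase that comes to 20.6 kcal/mol. The remaining single point yields a barrier in electronic energy above the separated molecules at ωB97X-D/6-311+G(d,p)//B3LYP-D3(BJ)/def2-SVP in the gas phase that comes to 23.2 kcal/mol.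

Reaction energies, same order. The starting value is a reaction energy of -46.8 kcal/mol in electronic energy between the separate, relaxed molecules of the two sides at B3LYP-D3(BJ)/def2-SVP in the gas phase. The computed value after that is a reaction energy of -38.2 kcal/mol in electronic energy between the separate, relaxed molecules of the two sides at B3LYP-D3(BJ)/def2-TZVP//B3LYP-D3(BJ)/def2-SVP in the gas phase. Then there is a reaction energy of -51.4 kcal/mol in electronic energy between the separate, relaxed molecules of the two sides at M06-2X/6-31G(d)//B3LYP-D3(BJ)/def2-SVP in the gas phase. Then a reaction energy of -52.4 kcal/mol in electronic energy between the separate, relaxed molecules of the two sides at ωB97X-D/def2-SVP//B3LYP-D3(BJ)/def2-SVP in the gas phase is found. The list closes with a reaction energy of -48.1 kcal/mol in electronic energy between the separate, relaxed molecules of the two sides at ωB97X-D/6-311+G(d,p)//B3LYP-D3(BJ)/def2-SVP in the gas phase.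

Finally the shifts of the barrier, same order again. Set against B3LYP-D3(BJ)/def2-SVP, B3LYP-D3(BJ)/def2-TZVP//B3LYP-D3(BJ)/def2-SVP raises the barrier, counted from the separated molecules, by 5.1 kcal/mol, both in electronic energy in the gas phase. Set against B3LYP-D3(BJ)/def2-SVP, M06-2X/6-31G(d)//B3LYP-D3(BJ)/def2-SVP raises the barrier, counted from the separated molecules, by 5.8 kcal/mol, both in electronic energy in the gas phase. Set against B3LYP-D3(BJ)/def2-SVP, ωB97X-D/def2-SVP//B3LYP-D3(BJ)/def2-SVP raises the barrier, counted from the separated molecules, by 5.8 kcal/mol, both in electronic energy in the gas phase. Set against B3LYP-D3(BJ)/def2-SVP, ωB97X-D/6-311+G(d,p)//B3LYP-D3(BJ)/def2-SVP raises the barrier, counted from the separated molecules, by 8.5 kcal/mol, both in electronic energy in the gas phase.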